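The drawing comes first: `C/[CH:9]=[N+:1]1\CCC(=O)[N-:8]1.[CH2:3]=[O:4]>>C[C@@H:9]1[N:1]2CCC(=O)[N:8]2[O:4][CH2:3]1`. Partner A is `C/[CH:9]=[N+:1]1\CCC(=O)[N-:8]1`, which bears N1, N8 and C9, and partner B is `[CH2:3]=[O:4]`, which bears C3 and O4. C9 bears a methyl group and one hydrogen and is double-bonded to N1, which carries a formal positive charge. N8 carries a formal negative charge and is bonded to N1 and to a carbonyl carbon. C3 bears two hydrogens and is double-bonded to O4. Partner A holds a ring of five atoms, and the product holds two such rings.

The step drawn here, read from left to right, is a 1,3-dipolar cycloaddition of an azomethine imine to a carbonyl group. This way round is one of two ways in which these two partners could add; calculation alone does not settle which way such partners take in an experiment.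

Two bonds form, C9-C3 and N8-O4, while C9-N1 drops to a single bond and C3-O4 drops to a single bond. What has to be known next? Do these changes run through one stage or several, does one new bond move ahead of the other, and which partner gives electrons? The bond orders are of Wiberg's kind, in the IAO basis and the charges are IAO charges, at B3LYP-D3(BJ)/def2-SVP.

On the number of stages, along the path the bonds change in one stage. Is there a true saddle point on that path? The calculation has a single imaginary frequency of 255i cm-1. What does the structure there look like? It shows 1.77 Å for C9-C3 and 2.19 Å for N8-O4 at the transition state. Those two bonds then reach C9-C3 at 1.56 Å at the product end of the path and N8-O4 at 1.56 Å.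

How far has each new bond come? C9-C3 has made 69% of its change in bond order at the transition state, and N8-O4 has made 35% of its change in bond order. Which one moves ahead along the way? Along the path C9-C3 changes before N8-O4. Where between the two ends does the saddle point lie? The saddle point is central. What of the two bonds that lose order? The same structure carries C9-N1 with a bond order of 1.13 at the transition state and C3-O4 with a bond order of 1.38.

Which partner gives electrons? Partner A has given up 0.31 e of charge at the transition state, and partner B has taken up 0.31 e of charge at the transition state. N8 carries -0.37 e on N8 at the reactant end of the path and then -0.17 e on N8 at the transition state.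

Energies come next, and unless something else is named, an energy here is a free energy (harmonic, 1 M) at ωB97M-V/def2-TZVP on geometries from B3LYP-D3(BJ)/def2-SVP in the gas phase and a barrier is counted from the complex of the two partners. What does it cost to bend each partner into shape? The electronic distortion energy of partner B at B3LYP-D3(BJ)/def2-SVP in the gas phase, 18.9 kcal/mol, is smaller than that of partner A, 24.8 kcal/mol. Against that cost stands an electronic interaction energy of -31.9 kcal/mol between the two distorted partners at the transition state at B3LYP-D3(BJ)/def2-SVP in the gas phase.

How high is the barrier? The step has a barrier of 28.7 kcal/mol above the complex of the two partners, in free energy (harmonic, 1 M) at ωB97M-V/def2-TZVP//B3LYP-D3(BJ)/def2-SVP in the gas phase.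

And where does the step end? The path closes with an 18.8 kcal/mol reaction energy between the minima at the two ends of the path, in free energy (harmonic, 1 M) at ωB97M-V/def2-TZVP//B3LYP-D3(BJ)/def2-SVP in the gas phase.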